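Which bonds have to be made and broken in `COc1cccc([S@@H+:5][Si-:6](C)C)c1>>COc1cccc([S:5][SiH:6](C)C)c1`, and what sits at the reacting atoms? As drawn, from left to right, this step is a shift of a hydrogen from sulfur to silicon in the Lewis adduct of a silylene with a single thiol molecule, the second half of the insertion into the S-H bond, computed in the gas phase. The answer starts at the two bonds that change as drawn: Si6-H5 forms and S5-H5 breaks, as H5 passes from S5 to Si6. In the reactant, S5 carries three bonds, to a ring carbon, to Si6 and to H5, and bears a formal positive charge. Si6 carries three bonds, to S5 and to two methyl groups, and bears a formal negative charge. These two neighbouring atoms are the charged centres of the drawing. The ring on S5 is a six-membered carbon ring with a methoxy group meta to the sulfur, one unsubstituted ring carbon lying between the two substituted ring carbons. In the product, S5 is neutral and carries two bonds, to the ring carbon and to Si6. Si6 is neutral and carries four bonds, to S5, to the former H5 and to the two methyl groups. Barriers are told in electronic energy, at B3LYP-D3(BJ)/def2-SVP; every barrier is taken from the reactant at its lowest located minimum; the geometries are those optimised in the gas phase, and a solvent model enters by single-point energies on them. This step's barrier stands at 6.3 kcal/mol in the gas phase and at 9.6 kcal/mol in a conductor-like polarizable continuum model of acetonitrile; the shift with the change of medium is +3.3 kcal/mol. With 141 steps of this class counted, the barrier shifts by a median of +3.7 kcal/mol, in eight of ten steps by +2.8 kcal/mol to +4.6 kcal/mol; this step is one of the counted; it lies within that span. With a further step of the class in view, add 3.7 kcal/mol to its barrier in the gas phase to estimate the one in the conductor-like model of acetonitrile, plus or minus 0.9 kcal/mol (so far does the span reach from its median); what the margin covers is the shift's spread among the counted steps, not a model's error. Taking this step as the case, 6.3 kcal/mol plus 3.7 kcal/mol is 10.0 kcal/mol, beside 9.6 kcal/mol computed in the conductor-like model of acetonitrile, so that 0.4 kcal/mol lies between the two, inside the margin; without the 3.7 kcal/mol of the rule the gap is 3.3 kcal/mol.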